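The forecaster thought of the pyridone as a two-handed shuttle on seeing `C(S)c1cc(-c2cscc2)ccc1[C@@:4]([O-:8])(OC)[NH+:1]1CCCC1.c1cc[nH:6][c:11](=[O:10])c1>>c1cc(-c2ccsc2)cc(c1[C@:4]([N:1]1CCCC1)(OC)[OH:8])CS.c1cc[c:11]([OH:10])[n:6]c1`. As drawn, the step is a proton relay via 2-pyridone which converts a zwitterionic tetrahedral adduct into the neutral form. Read off the drawing, the substrate carries an alkoxide oxygen, O8, and a protonated ring nitrogen, N1, on the one carbon C4. The pyridone has H6 on N6 and O10 double-bonded to C11. Two bonds form, O8-H6 and H1-O10, and two break, N1-H1 and N6-H6. In the products both formal charges are gone: C4 bears a hydroxyl group and a neutral N1, and the ring is a hydroxypyridine with the former H1 on O10.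

The forecaster reasoned that an alkoxide and an ammonium on one carbon would be very poorly stabilised in the gas phase. Neutralising them should release a great deal of energy. The forecaster assumed that the cost of moving the pyridone to its other tautomer would be small by comparison. The forecaster judged that little movement of the heavy atoms should be needed, with the two protons doing nearly all the moving. The barrier should therefore be low.

The two transfers should not be evenly matched, the forecaster argued. O8 should be the strongest base present and should pull H6 off N6 first. The forecaster expected N6-H6 to be strongly stretched at the saddle point. The forecaster reasoned that O10 should then grow more basic and should draw H1 from the ammonium. The transfer of H1 would stay a little behind, which should leave H1-O10 somewhat long at the transition state.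

The source of the structures and energies is a neural network potential named OrbMol v2. The measure is gas-phase electronic energy, from the minimum on the reactant side; in that minimum the molecules form one complex.

How high is the climb, then? The calculation puts the step at a 3.6 kcal/mol barrier. The blind forecast of 3.0 kcal/mol for the barrier was 0.6 kcal/mol too low. Just one starting arrangement and conformer of the partners was followed.

Now the protons, beginning with H6. On the pyridone side the optimised structures have an N6-H6 distance of 1.05 Å at the path's start and N6-H6 measuring 1.33 Å at the saddle point. The guess of 1.30 Å for N6-H6 came out 0.03 Å too short. On the alkoxide side of H6 stand O8-H6 measuring 1.16 Å at the transition state and O8-H6 measuring 0.99 Å in the path's last minimum.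

How far have the bonds come at the transition state? The Wiberg bond orders come from GFN2-xTB. Around H6 that structure has N6-H6 with a bond order of 0.37 at the transition state beside O8-H6 with a bond order of 0.50. At the tetrahedral carbon it has C4-O8 with a bond order of 1.12 beside C4-N1 with a bond order of 0.79. In the pyridone ring the carbon-oxygen bond appears as O10-C11 with a bond order of 1.39.

The other proton, H1, remains. Its ammonium side shows N1-H1 of length 1.04 Å at the reactant end and N1-H1 measuring 1.09 Å at the saddle point. N1-H1 in the transition structure, 1.09 Å, is shorter than N6-H6, 1.33 Å. Around H1 the saddle point has N1-H1 with a bond order of 0.72 at the transition state beside H1-O10 with a bond order of 0.17. The new bond to the pyridone oxygen comes last, with H1-O10 at 1.00 Å at the path's product end and H1-O10 measuring 1.52 Å at the transition state. The forecast of 1.40 Å for H1-O10 proved 0.12 Å too short. The potential aims to copy ωB97M-V/def2-TZVPD. To agree with DFT on similar steps, the energy of the saddle point was lowered by three tenths of a kcal/mol. Electronic energies hold no zero-point energy, and a hydrogen moves in this step.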